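`C[C:1]1=[C:9](N)[NH:3][C:4]1=O`

Both rings are drawn with four atoms: C1, C9, N3 and C4, with a double bond joining C1 and C9. In the amino member, `C[C:1]1=[C:9](N)[NH:3][C:4]1=O`, C1 carries a methyl group, C9 carries the amino group, N3 carries a hydrogen and C4 carries the carbonyl oxygen. The hydrogen member, `C[C:1]1=[CH:9][NH:3][C:4]1=O`, is drawn the same way, with a hydrogen on C9 in place of the amino group.

Which bonds go? Across the ring, C4-C1 breaks and N3-C9 breaks. In the amino member the products are `C[C:1]#[C:9]N` and `[NH:3]=[C:4]=O`; in the hydrogen member `[CH:9]#[C:1]C` takes the place of the alkyne. The one change sits on C9, and C9 is an end of N3-C9, one of the two bonds that break.

What might that group do? From these structures the forecaster reasoned that the amino nitrogen would feed its lone pair into C9 as N3-C9 stretched. It reasoned that the double bond would carry this push on to C1 and that the carbonyl at C4 would accept it. The forecaster thought that this uneven, partly charge-separated path would be easier than an even stretch of both bonds. A hydrogen on C9 would offer nothing of the kind, and the two bonds would have to break more in step. The forecaster expected the amino member to have the lower barrier, and it guessed a figure for the gap.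

For the energies, the level is ωB97M-V/def2-TZVP//B3LYP-D3(BJ)/def2-SVP in the gas phase and the energies are given in electronic energy, unless something else is named; a barrier is counted from the minimum at the reactant end of the path. The blind forecast that the amino member would have the lower barrier holds: the barrier in electronic energy above the minimum at the reactant end of the path at ωB97M-V/def2-TZVP//B3LYP-D3(BJ)/def2-SVP in the gas phase for the hydrogen member, 54.0 kcal/mol, is higher than that for the amino member, 44.4 kcal/mol. On the size of the difference, the blind forecast of 5.0 kcal/mol for the gap by which the amino member would lie below the other, both barriers taken in electronic energy above the minimum at the reactant end of the path at ωB97M-V/def2-TZVP//B3LYP-D3(BJ)/def2-SVP in the gas phase, came out 4.6 kcal/mol too small. In the calculation, the barrier in electronic energy above the minimum at the reactant end of the path at ωB97M-V/def2-TZVP//B3LYP-D3(BJ)/def2-SVP in the gas phase of the amino member lies 9.6 kcal/mol below that of the hydrogen member.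

Now to the transition state of each member, where the reacting atoms form a ring of four atoms. By bond order is meant the Wiberg bond order in the IAO basis, by charge the IAO charge, at B3LYP-D3(BJ)/def2-SVP. The group stands on C9. The bond to ask about next is N3-C9, set against C4-C1. At the transition state of the amino member, N3-C9 is further along than C4-C1. N3-C9 is further along than C4-C1 at the transition state of the hydrogen member.

How far have the two breaking bonds come overall? The mean share of their change in bond order that the two breaking bonds have made at the transition state of the hydrogen member, 62%, is larger than that at the transition state of the amino member, 55%. On the position along the path, the transition state of the amino member is central, and the transition state of the hydrogen member is late. How evenly do the two bonds change? The synchronicity at the transition state of the amino member, 0.50, is smaller than that at the transition state of the hydrogen member, 0.76.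

Each step ends at its two products. The reaction energy in electronic energy between the minima at the two ends of the path at ωB97M-V/def2-TZVP//B3LYP-D3(BJ)/def2-SVP in the gas phase for the amino member, 17.1 kcal/mol, is higher than that for the hydrogen member, 4.8 kcal/mol.

The charges on the reacting atoms remain, and the atom to begin with is C9. The charge on C9 at the transition state of the hydrogen member, -0.01 e, is more negative than that at the transition state of the amino member, 0.21 e. Across the ring at C4, the charge on C4 at the transition state of the amino member, 0.41 e, is more negative than that at the transition state of the hydrogen member, 0.47 e. N3 is the atom that stays with C4 in `[NH:3]=[C:4]=O`. For N3, the charge on N3 at the transition state of the amino member, -0.63 e, is more negative than that at the transition state of the hydrogen member, -0.57 e.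

Does the charge on N3 at the transition state go along with the barrier in this pair?

In this pair the lower barrier in electronic energy above the minimum at the reactant end of the path at ωB97M-V/def2-TZVP//B3LYP-D3(BJ)/def2-SVP in the gas phase goes with the more negative charge on N3 at the transition state.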